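What is the barrier of the step `CC[N:8](/[CH:7]=[N:9]/CC(C)C)[C:2](C)=O>>CC/[N:8]=[CH:7]/[N:9](CC(C)C)[C:2](C)=O`, and what becomes of that number as the kind of energy and the level of theory change?

The bond C2-N9 forms and the bond C2-N8 breaks. Between the two nitrogens, N8-C7 rises to a double bond and C7-N9 drops to a single bond. C2 keeps its methyl group and its oxygen, the ethyl group stays on N8, and the isobutyl group stays on N9. The step drawn here, read from left to right, is a 1,3-shift of an acyl group between the two nitrogens of an amidine.

Three questions are open. How high does the saddle point stand above the reactant? How far does that height move from one kind of energy to the next, and from one level of theory to the next? And where does the step end?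

Unless the sentence names something else, read every energy as electronic energy at ωB97M-V/def2-TZVP on geometries from B3LYP-D3(BJ)/def2-SVP in the gas phase and every barrier as measured from the reactant at its lowest located minimum. The bare electronic energy is the starting point, and here the calculation finds a barrier that comes to 40.9 kcal/mol above the reactant at its lowest located minimum, in electronic energy at ωB97M-V/def2-TZVP//B3LYP-D3(BJ)/def2-SVP in the gas phase.

Next in line, the zero-point energy enters, and the step shows a barrier that comes to 39.4 kcal/mol above the reactant at its lowest located minimum, in electronic energy with zero-point energy at ωB97M-V/def2-TZVP//B3LYP-D3(BJ)/def2-SVP in the gas phase. The enthalpy of activation is the enthalpy difference between the saddle point and the reactant, with the zero-point energy and the thermal energy of motion included in each. For this quantity the step has a barrier that comes to 39.1 kcal/mol above the reactant at its lowest located minimum, in enthalpy at ωB97M-V/def2-TZVP//B3LYP-D3(BJ)/def2-SVP in the gas phase. Passing to free energy, the computed step shows a barrier that comes to 39.8 kcal/mol above the reactant at its lowest located minimum, in free energy (harmonic, 1 atm) at ωB97M-V/def2-TZVP//B3LYP-D3(BJ)/def2-SVP in the gas phase. With the low modes treated in a different way, the calculation arrives at a barrier that comes to 39.8 kcal/mol above the reactant at its lowest located minimum, in free energy (low modes after Grimme, 1 atm) at ωB97M-V/def2-TZVP//B3LYP-D3(BJ)/def2-SVP in the gas phase. The standard state is the remaining choice, and the harmonic treatment now yields a barrier that comes to 39.8 kcal/mol above the reactant at its lowest located minimum, in free energy (harmonic, 1 M) at ωB97M-V/def2-TZVP//B3LYP-D3(BJ)/def2-SVP in the gas phase. The treatment of the low modes, under that same choice, yields a barrier that comes to 39.8 kcal/mol above the reactant at its lowest located minimum, in free energy (low modes after Grimme, 1 M) at ωB97M-V/def2-TZVP//B3LYP-D3(BJ)/def2-SVP in the gas phase.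

The level that produced the geometries can walk through the same sequence. For zero-point energy, at B3LYP-D3(BJ)/def2-SVP in the gas phase, electronic energy with zero-point energy in place of electronic energy lowers the barrier, counted from the reactant at its lowest located minimum, by 1.5 kcal/mol. For enthalpy, at B3LYP-D3(BJ)/def2-SVP in the gas phase, enthalpy in place of electronic energy lowers the barrier, counted from the reactant at its lowest located minimum, by 1.8 kcal/mol. And for free energy, at B3LYP-D3(BJ)/def2-SVP in the gas phase, free energy (harmonic, 1 atm) in place of electronic energy lowers the barrier, counted from the reactant at its lowest located minimum, by 1.1 kcal/mol.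

Now the kind of energy stays electronic, the structures stay as they are, and only the level of theory changes. On the geometries optimised at B3LYP-D3(BJ)/def2-SVP, the saddle point's and those of the minima on both sides, the barrier in electronic energy above the reactant at its lowest located minimum in the gas phase comes to 38.9 kcal/mol at B3LYP-D3(BJ)/def2-SVP, 40.9 kcal/mol at B3LYP/6-31G(d), 40.7 kcal/mol at B3LYP-D3(BJ)/def2-TZVP, 39.0 kcal/mol at PBE0-D3(BJ)/def2-TZVP and 40.9 kcal/mol at ωB97M-V/def2-TZVP. Each of the other levels can then be set against the one that produced the geometries. With B3LYP-D3(BJ)/def2-SVP as the reference, B3LYP/6-31G(d)//B3LYP-D3(BJ)/def2-SVP gives a barrier, counted from the reactant at its lowest located minimum, that is 2.0 kcal/mol higher, in electronic energy in the gas phase. In the same way, with B3LYP-D3(BJ)/def2-SVP as the reference, B3LYP-D3(BJ)/def2-TZVP//B3LYP-D3(BJ)/def2-SVP gives a barrier, counted from the reactant at its lowest located minimum, that is 1.8 kcal/mol higher, in electronic energy in the gas phase. Likewise, with B3LYP-D3(BJ)/def2-SVP as the reference, PBE0-D3(BJ)/def2-TZVP//B3LYP-D3(BJ)/def2-SVP moves the barrier, counted from the reactant at its lowest located minimum, by no more than 0.1 kcal/mol, in electronic energy in the gas phase: the two values count as about the same.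

That leaves the far end of the path, with N9 now bearing the acyl carbon C2. The step carries a reaction energy of 0.6 kcal/mol between the minima at the two ends of the path, in electronic energy at B3LYP-D3(BJ)/def2-SVP in the gas phase. It also carries a reaction energy of 0.7 kcal/mol between the minima at the two ends of the path, in electronic energy at ωB97M-V/def2-TZVP//B3LYP-D3(BJ)/def2-SVP in the gas phase.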